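`CCC(=O)C[CH2:3][C:7](C)(C)[S@@:6](C)=[O:1]`

H3-O1 has to be made, and H3-C3 and C7-S6 have to be broken, in `CCC(=O)C[CH2:3][C:7](C)(C)[S@@:6](C)=[O:1]>>CCC(=O)C[CH:3]=[C:7](C)C.C[S:6][OH:1]`. As drawn, from left to right, this step is a sulfoxide syn elimination.

What is the reactant? The molecule `CCC(=O)C[CH2:3][C:7](C)(C)[S@@:6](C)=[O:1]` is an open-chain ketone that also carries a sulfoxide group. An ethyl group stands on one side of the carbonyl carbon. On the other side a methylene group joins the carbonyl carbon to C3, a second methylene carbon, and H3 is one of the two hydrogens on C3.

What stands at the other reacting atoms? C7 is a quaternary carbon, bonded to C3, to S6 and to two methyl groups. S6 is a stereocentre as drawn. It bears C7, a methyl group and O1, and the bond to O1 is drawn double.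

What is new in the products? C3-C7 rises to a double bond. In the unsaturated ketone `CCC(=O)C[CH:3]=[C:7](C)C`, C3 bears one hydrogen and C7 bears two methyl groups. In the second product, `C[S:6][OH:1]`, S6 bears a methyl group and a single bond to O1, and O1 bears the former H3.

Counted from the reactant at its lowest located minimum: electronic energies, gas phase, geometries from B3LYP-D3(BJ)/def2-SVP throughout. 22.4 kcal/mol at B3LYP/def2-SVP, 23.7 kcal/mol at B3LYP-D3(BJ)/def2-SVP: this step's barrier moves by +1.3 kcal/mol between the two. In its class 121 steps are computed alike, median move +1.0 kcal/mol; eight of ten moves range from +0.1 kcal/mol to +2.1 kcal/mol: this step lies inside that span. The steps scatter around the class's median move, +1.0 kcal/mol, by more than its size, so mind the allowance first; take the barrier at B3LYP/def2-SVP of a next step computed alike and add the median of its class; the barrier at B3LYP-D3(BJ)/def2-SVP should lie within 1.1 kcal/mol of that: of the steps counted, eight of ten or more bear that out. Left as it stands, this step's 22.4 kcal/mol at B3LYP/def2-SVP lies 1.3 kcal/mol from its barrier at B3LYP-D3(BJ)/def2-SVP; the median puts the sum at 23.4 kcal/mol, a distance of 0.3 kcal/mol: within the allowance. This step is itself among the 121 steps counted. On the same geometries the more reliable ωB97M-V/def2-TZVP gives this step a barrier of 35.4 kcal/mol.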